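Which bonds have to be made and which broken in `[CH3:7][OH:6].Clc1ccc([N:1]=[CH2:8])cc1>>[CH2:7]=[O:6].Clc1ccc([NH:1][CH3:8])cc1`? H7-C8 and H6-N1 have to be made; H7-C7 and O6-H6 have to be broken. The step drawn here, read from left to right, is an uncatalysed transfer of two hydrogens from an alcohol to an imine.

What is the alcohol here? It is methanol, `[CH3:7][OH:6]`. C7 carries three hydrogens, one of them the named H7, and its fourth bond goes to O6. O6 carries H6 and is bonded to nothing else beyond C7. Neither reacting atom of this molecule bears any group larger than a hydrogen.

What is the imine? It is `Clc1ccc([N:1]=[CH2:8])cc1`. C8 is a methylene end, with two hydrogens of its own and a double bond to N1. N1 bears no hydrogen; its remaining bond goes to a six-membered benzene ring. That ring has a chlorine atom at the position para to N1.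

Where does each hydrogen go? H7 starts on a carbon and ends on a carbon, passing from C7 to C8. H6 starts on an oxygen and ends on a nitrogen, passing from O6 to N1.

What becomes of the bonds between the heavy atoms? C7-O6 rises to a double bond, and C8-N1 drops to a single bond. No bond joins a heavy atom of one molecule to a heavy atom of the other.

What is new in the products? One is formaldehyde, `[CH2:7]=[O:6]`, in which C7 keeps two hydrogens. The other is the secondary amine `Clc1ccc([NH:1][CH3:8])cc1`, in which C8 is now a methyl group and N1 bears the former H6. The chlorine atom and the ring stand as they stood in the imine.

On geometries from B3LYP-D3(BJ)/def2-SVP throughout: electronic energies in the gas phase, with barriers from the separated molecules. At B3LYP-D3(BJ)/def2-SVP this step's barrier is 17.2 kcal/mol, at B3LYP-D3(BJ)/def2-TZVP 23.4 kcal/mol: a move by +6.2 kcal/mol. That move has a median of +6.1 kcal/mol in its class (31 steps computed alike) and runs from +5.0 kcal/mol to +7.1 kcal/mol in eight of ten: this step lies inside that span. A next step of this class computed alike: its barrier at B3LYP-D3(BJ)/def2-SVP plus the class's median, give or take 1.1 kcal/mol, is what to expect at B3LYP-D3(BJ)/def2-TZVP: it held in eight of ten or more of these steps. Tried on this step: 23.3 kcal/mol expected, 23.4 kcal/mol found at B3LYP-D3(BJ)/def2-TZVP: off by 0.1 kcal/mol, inside the allowance.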